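Notes to self on the ring closure of `[H]/[C-:5]=N/[NH+:7]=[CH2:4]`, starting at the reactant end, where every bond is still as drawn.

The reactant is an open chain of four heavy atoms. C5 is a carbon with one hydrogen and a formal negative charge, doubly bonded to an unlabelled nitrogen. That nitrogen is singly bonded to N7, which carries one hydrogen and a formal positive charge. N7 is in turn doubly bonded to the methylene carbon C4. So the two carbons are the two ends of the chain, one formally anionic, the other attached to the cationic nitrogen.

The product `N1=[CH:5][CH2:4][NH:7]1` is a four-membered ring made of two carbons and two nitrogens. The double bond from C5 to the unlabelled nitrogen is still drawn, both formal charges are gone, and N7 keeps its hydrogen. Comparing the two drawings gives the list of changes. C4-C5 forms, and this is the bond that makes the ring. C4-N7 drops to a single bond. Nothing is drawn as breaking.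

Questions to carry along the path. How long is C4-C5 where the bond changes set in, and what does that point cost? Where does the transition state lie? How high is the barrier? Is there any stop on the way to the ring?

Conventions, so I do not trip over them later: unless something else is named, an energy here is an electronic energy at B3LYP-D3(BJ)/def2-SVP in the gas phase, and a barrier is counted from the minimum at the reactant end of the path; and the bond orders are of Wiberg's kind, in the IAO basis.

On the overall shape, the path runs in one stage. That leaves the two chain ends as the thing to watch. Looking at the distance between C4 and C5 at the start of the stretch, at 1% of the stretch of the path in which the bonds change the electronic energy at B3LYP-D3(BJ)/def2-SVP in the gas phase is 2.6 kcal/mol above the minimum at the reactant end of the path, with C4-C5 at 2.62 Å (bond order 0.25).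

Next thing to look for is the top of the profile and the carbon-carbon distance there. In the calculation at 32% of that stretch the energy is 7.7 kcal/mol, with C4-C5 at 2.34 Å (bond order 0.49). As a verdict on its place, judged by how far the bond changes have come, the transition state is early.

For the height of the saddle point, the path's own level yields a barrier in electronic energy above the minimum at the reactant end of the path at B3LYP-D3(BJ)/def2-SVP in the gas phase that comes to 7.7 kcal/mol. A single-point check on the same geometries returns a barrier in electronic energy above the minimum at the reactant end of the path at ωB97M-V/def2-TZVP//B3LYP-D3(BJ)/def2-SVP in the gas phase that comes to 7.3 kcal/mol.

Past the saddle point, how far along does the new bond reach its midpoint? Computed progress says that C4-C5 is half changed at 44% of the stretch of the path in which the bonds change.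

What remains is the product side, with the same distance and bond order to read and the sign of the energy to note: at 77% of the stretch of the path in which the bonds change the electronic energy at B3LYP-D3(BJ)/def2-SVP in the gas phase is 13.2 kcal/mol below the minimum at the reactant end of the path, with C4-C5 at 1.88 Å (bond order 0.90).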